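`C/[CH:6]=[CH:3]/[CH:1]=[N:2]\O`

The bonds to be made and broken are named by the labelled atoms C6, C3, C1 and N2 of the reaction `C/[CH:6]=[CH:3]/[CH:1]=[N:2]\O>>C[CH:6]1[N:2](O)[CH:1]=[CH:3]1`. By its class are meant the steps of two public data sets, computed anew, that share its pattern of bonds formed, broken and changed in order between the same elements.

The reactant is an unsaturated oxime, an open chain of four reacting atoms with a methyl group at one end and a hydroxyl group at the other. Along that chain, C6 and C3 share a carbon-carbon double bond, C3 and C1 a single bond, and C1 and N2 a carbon-nitrogen double bond. C6 carries the methyl group and one hydrogen, C3 and C1 carry one hydrogen each, and N2 carries the hydroxyl group and no hydrogen. Across C3-C6, the methyl group and C1 are drawn trans; across C1-N2, the hydroxyl group and C3 are drawn cis. Neither species carries a formal charge, and the two are isomers. One bond forms, C6-N2, joining the two ends of the chain. No bond breaks outright. C3-C6 drops to a single bond, C1-N2 drops to a single bond, and C1-C3 rises to a double bond. No hydrogen changes its atom. At the saddle point the reacting atoms form a ring of four atoms. The product contains a four-membered ring of N2, C1, C3 and C6, with its one double bond between C1 and C3. C6 now bears N2, C3, the methyl group and one hydrogen, and is a new stereocentre, drawn without a configuration. N2 now bears C1, C6 and the hydroxyl group.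

On geometries from B3LYP-D3(BJ)/def2-SVP throughout: electronic energies in the gas phase, with barriers from the minimum at the reactant end of the path. This step's barrier reads 67.9 kcal/mol at B3LYP/def2-SVP and 66.9 kcal/mol at B3LYP-D3(BJ)/def2-SVP, a move by -1.0 kcal/mol. The 261 steps of its class computed alike show -0.1 kcal/mol in the median for that change, eight of ten between -0.7 kcal/mol and +0.4 kcal/mol: this step lies under the lower end of that span. A small median move, -0.1 kcal/mol: what counts on a next step of this class computed alike is the allowance, 0.6 kcal/mol around the barrier at B3LYP/def2-SVP with the median added: it held in eight of ten or more of these steps. For this step the sum is 67.8 kcal/mol and the barrier at B3LYP-D3(BJ)/def2-SVP 66.9 kcal/mol: 0.9 kcal/mol apart, outside the allowance; without the median added the miss is 1.0 kcal/mol; this step is one of the 261 steps counted.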